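`CC(=O)O/[C:6](=[CH:9]/[CH-:4][N+:2](C)=[CH2:7])[CH3:3]`

Two bonds are at stake on the board: H3-C7 has to form and H3-C3 has to break, and we write them into the reaction as drawn, `CC(=O)O/[C:6](=[CH:9]/[CH-:4][N+:2](C)=[CH2:7])[CH3:3]>>CC(=O)O[C:6](/[CH:9]=[CH:4]\[N:2](C)[CH3:7])=[CH2:3]`. As drawn, from left to right, this step is a [1,6] shift of hydrogen from a methyl group, cis to the dipole on the far carbon of the vinyl group, to the methylene end of a vinyl azomethine ylide, giving an N-methyl-1-aminodiene.

Let us read the left-hand side slowly. C3 is a methyl carbon, and it carries H3. It is bonded to C6, which also bears the oxygen of the acetate group. C6 is double-bonded to C9, C9 is single-bonded to C4, and C4 carries the formal negative charge. Next along the chain stands N2, with the formal positive charge and a methyl group of its own, and N2 is double-bonded to C7, a methylene carbon. So the atoms C3, C6, C9, C4, N2 and C7 make a chain of six, with H3 at one end of it.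

On the right-hand side the formal charges are gone. C7 has become a methyl carbon on a neutral N2, and C3 is now a methylene end. The drawing rearranges the other bonds as well: C3-C6 rises to a double bond, C6-C9 drops to a single bond, C9-C4 rises to a double bond and N2-C7 drops to a single bond. The acetate group stays on C6 on both sides, and the methyl group stays on N2. The drawing settles which atoms the hydrogen travels between: C3 gives it up and C7 takes it.

Two conventions go on the board. What follows is electronic energy at B3LYP-D3(BJ)/def2-SVP in the gas phase, with each barrier counted from the minimum at the reactant end of the path, wherever nothing else is named. By bond order is meant the Wiberg bond order in the IAO basis, by charge the IAO charge.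

Now we follow H3 along the path, and we keep our eyes on its distances to C7 and to C3. 2% into the stretch of the path in which the bonds change, the electronic energy at B3LYP-D3(BJ)/def2-SVP in the gas phase stands at 0.9 kcal/mol above the minimum at the reactant end of the path; H3-C7 is 1.99 Å long (bond order 0.09), H3-C3 is 1.13 Å long (0.85).

We move along the path and look again at H3 between C3 and C7. 44% into that stretch the energy stands at 3.6 kcal/mol; H3-C7 is 1.53 Å long (bond order 0.35), H3-C3 is 1.28 Å long (0.58).

The path goes on beyond the point at 44% of that stretch: the energy there is still 26.9 kcal/mol above the minimum at the product end of the path. The step comes with a reaction energy of -23.3 kcal/mol at B3LYP-D3(BJ)/def2-SVP in the gas phase, in electronic energy, between the minima at the two ends of the path.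

Where does the transition state lie? 44% of the stretch of the path in which the bonds change lies before the transition state.

How high is the barrier that H3 has to cross? The calculation gives a barrier of 3.6 kcal/mol at B3LYP-D3(BJ)/def2-SVP in the gas phase, in electronic energy, above the minimum at the reactant end of the path. Beside it stands a barrier of 6.9 kcal/mol at ωB97M-V/def2-TZVP//B3LYP-D3(BJ)/def2-SVP in the gas phase, in electronic energy, above the minimum at the reactant end of the path. Along the path the bonds change in one stage.

Is the transition state early or late? Early or late is judged here by the bond orders: on average the two forming and breaking bonds have come 34% of their way at the transition state (early under 40%, late over 60%), which makes it early; the place on the way, in per cent of the stretch, is a second measure.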